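`C[C-:1]=[N+:2]=[C:4](C)[CH:8](N)[CH2:7]C`

Which groups sit at the reacting atoms? C1 carries a methyl group and a formal negative charge, N2 a formal positive charge and C4 a second methyl group, while C8 carries an amino group, one hydrogen and an ethyl group, attached through its methylene carbon C7: `C[C-:1]=[N+:2]=[C:4](C)[CH:8](N)[CH2:7]C>>C/[C:1](=[N:2]/[C:4](C)=[CH:8]/N)[CH2:7]C`. This step is classed by the bonds that change in it: a carbon-carbon bond forms, a carbon-carbon bond breaks, a carbon-carbon single bond becomes a double bond and a carbon-nitrogen double bond becomes a single bond; the other members are steps that start from one molecule, taken from a public data set and computed anew, that share this pattern. The sorting looks at the changing bonds and at which of them share an atom, at nothing beyond in the molecule; the members hold up to 9 non-hydrogen atoms.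

How is the reactant built around N2? N2 stands between C1 and C4 and has a double bond to each, which makes a cumulated chain of three atoms in an open molecule. C8 is a saturated carbon next to C4, and it holds both the amino nitrogen and C7.

Which bonds change between these atoms? C7-C8 breaks and C7-C1 forms, the two bonds that take the ethyl group from C8 to C1. In the same step, C4-N2 drops to a single bond and C4-C8 rises to a double bond.

What is new in the product? C1 now bears the ethyl group beside its methyl group. Its double bond to N2 is linked through the single bond C4-N2 to the new double bond C4-C8, and the end of that bond, C8, bears the amino group and one hydrogen. Both formal charges are gone.

One level throughout, B3LYP-D3(BJ)/def2-SVP, gas phase, geometries and harmonic frequencies included; in this class one molecule passes through the saddle point; each barrier is taken from the minimum at the reactant end of the path. Zero-point energy is what a molecule's vibrations keep at absolute zero; a barrier takes in its change from starting point to saddle point. For this step the calculation gives 49.1 kcal/mol in electronic energy and 46.8 kcal/mol with zero-point energy: its correction is -2.3 kcal/mol. Over 35 counted steps of the class: a median correction of -2.0 kcal/mol, -2.3 kcal/mol to -0.6 kcal/mol for four in five; this step's correction lies at the lower end of that range. To estimate a further step of this class, take 2.0 kcal/mol off its electronic barrier and expect to be within 1.4 kcal/mol, as for at least four in five counted steps. Here: 47.1 kcal/mol with the median correction, 46.8 kcal/mol by the calculation: 0.3 kcal/mol apart, inside the margin.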